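`C[C:4]1=[CH:1]CC[CH:7]=[CH:2]1.[CH2:6]=[O:3]`

How does the group on C4 of a cyclohexadiene change the barrier of its cycloaddition with formaldehyde, and which other computed quantity changes along with that barrier?

In every member C4 bears the varied group and stands in the diene between C1 and C2. The diene runs C1, C4, C2, C7, with C1 and C7 as its two ends, and two methylene groups link those ends to close the ring. The varied group therefore sits on an inner carbon of the diene, directly bonded to C1. The methyl member starts from `C[C:4]1=[CH:1]CC[CH:7]=[CH:2]1`, the cyano member from `N#C[C:4]1=[CH:1]CC[CH:7]=[CH:2]1`, the chloro member from `Cl[C:4]1=[CH:1]CC[CH:7]=[CH:2]1` and the methoxycarbonyl member from `COC(=O)[C:4]1=[CH:1]CC[CH:7]=[CH:2]1`. The partner in all four is formaldehyde, `C=O`. Three of the groups join C4 through a carbon atom: the methyl group, the cyano group and the methoxycarbonyl group. The chloro group joins it through chlorine. In the cyano and methoxycarbonyl groups the attached carbon bears a multiple bond to a heteroatom, while in the methyl group it bears hydrogen.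

All four members run the same reaction, drawn here for the methyl member: `C[C:4]1=[CH:1]CC[CH:7]=[CH:2]1.[CH2:6]=[O:3]>>C[C:4]1=[CH:2][C@@H:7]2CC[C@H:1]1[CH2:6][O:3]2`. C1-C6 forms at the carbon of formaldehyde and C7-O3 forms at its oxygen. C4-C2 rises to a double bond. C1-C4 drops to a single bond, C2-C7 drops to a single bond and C6-O3 drops to a single bond. The product is a bridged bicyclic ether with C1 and C7 as bridgeheads. Its three bridges are C4 with C2, the two methylene carbons, and C6 with O3.

From the structures one would expect electrons to flow from the diene into the carbon-oxygen double bond of formaldehyde, and the barrier should fall as the diene becomes richer and rise as it becomes poorer. The forecaster reasoned that the methyl group would be a mild donor and would give the lowest barrier. The forecaster judged that the chloro group would withdraw slightly on balance and that its member would come second. Both the methoxycarbonyl group and the cyano group should withdraw strongly and leave the diene poorer. The forecaster expected that the cyano group would be the stronger of the two and that the cyano member would have the highest barrier, with the methoxycarbonyl member below it.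

Now the calculation. What follows is electronic energy at ωB97M-V/def2-TZVP on geometries from B3LYP-D3(BJ)/def2-SVP in the gas phase wherever nothing else is named, with each barrier counted from the separated molecules. Concerning the order of the four barriers, the blind forecast that the barriers would rise in the order the methyl member, the chloro member, the methoxycarbonyl member and the cyano member holds as far as the calculation tells them apart: in rising order of the barrier in electronic energy above the separated molecules at ωB97M-V/def2-TZVP//B3LYP-D3(BJ)/def2-SVP in the gas phase: the chloro member, 19.1 kcal/mol, and the methyl member, 19.4 kcal/mol, about the same; the methoxycarbonyl member, 21.0 kcal/mol, and the cyano member, 21.5 kcal/mol, about the same. Across the four members the calculation gives a range of 2.4 kcal/mol between the lowest and the highest value of the barrier in electronic energy above the separated molecules at ωB97M-V/def2-TZVP//B3LYP-D3(BJ)/def2-SVP in the gas phase in the series.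

Which other quantity changes from member to member along with these barriers? Take the reaction energy. In rising order of the reaction energy in electronic energy between the separate, relaxed molecules of the two sides at ωB97M-V/def2-TZVP//B3LYP-D3(BJ)/def2-SVP in the gas phase: the methyl member, -25.6 kcal/mol, and the chloro member, -25.3 kcal/mol, and the methoxycarbonyl member, -25.2 kcal/mol, and the cyano member, -24.8 kcal/mol, about the same.

A second candidate lies at the saddle point itself. The bond orders are of Wiberg's kind, in the IAO basis and the charges are IAO charges, at B3LYP-D3(BJ)/def2-SVP. How far has the reaction come there? The transition state is early in all four members, and on average the two forming bonds stand at 38% of their change in bond order at the transition state of the methyl member. Turning to the rest, on average the two forming bonds stand at 39% of their change in bond order at the transition state of the cyano member, on average the two forming bonds stand at 39% of their change in bond order at the transition state of the chloro member, and on average the two forming bonds stand at 39% of their change in bond order at the transition state of the methoxycarbonyl member. How evenly do the two forming bonds change? The optimised saddle points have a synchronicity of 0.76 at the transition state of the methyl member and a synchronicity of 0.81 at the transition state of the cyano member. Beside them stand a synchronicity of 0.76 at the transition state of the chloro member and a synchronicity of 0.81 at the transition state of the methoxycarbonyl member. The two forming bonds can also be set against each other. Here at the transition state of the methyl member, C7-O3 is less advanced than C1-C6. At the transition state of the methoxycarbonyl member, C7-O3 is less advanced than C1-C6, and C1-C6 is further along than C7-O3 at the transition state of the chloro member.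

Charge is the third candidate, and O3 of formaldehyde is the place to begin. The methyl structure has a charge of -0.47 e on O3 at the transition state of the methyl member, and the cyano structure has a charge of -0.44 e on O3 at the transition state of the cyano member. The chloro structure has a charge of -0.46 e on O3 at the transition state of the chloro member, and the methoxycarbonyl structure has a charge of -0.44 e on O3 at the transition state of the methoxycarbonyl member. Then comes C1, the diene end that meets the carbon of formaldehyde. In rising order of the charge on C1 at the transition state: the chloro member, -0.14 e, and the methyl member, -0.14 e, about the same; the cyano member, -0.11 e, and the methoxycarbonyl member, -0.11 e, about the same.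

Does the charge on C1 at the transition state go along with the barrier?

Among the four members, in every pair that differs in both, the lower barrier in electronic energy above the separated molecules at ωB97M-V/def2-TZVP//B3LYP-D3(BJ)/def2-SVP in the gas phase goes with the more negative charge on C1 at the transition state.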